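Question: which bonds change in `C[Si](C)(C)C[C:7]1=[CH:9][CH2:6][S:4][CH:2]=[CH:5]1>>C[Si](C)(C)C/[C:7]([CH:9]=[CH2:6])=[CH:5]/[CH:2]=[S:4]`, between which labelled atoms, and what sits at those atoms as drawn?

The ring bears one substituent, a trimethylsilylmethyl group on C7, two bonds away from the saturated carbon C6 and two bonds away from C2. Sulfur S4 is the ring's one heteroatom, and C6, with its two hydrogens, is joined to it by the bond that is absent on the right of the arrow.

The step drawn here, read from left to right, is a six-electron ring opening of a 2H-thiopyran, in which the bond from sulfur to the saturated ring carbon breaks, to an open-chain thiocarbonyl compound with a cis middle double bond.

On the reactant side stands a six-membered ring with sulfur in it, drawn with double bonds at C7-C9 and C5-C2. On the product side stands an open chain of six heavy atoms, in the sequence S4, C2, C5, C7, C9, C6, with sulfur at one end and the methylene carbon C6 at the other. S4-C6 is the one bond that is gone, and no pair of atoms unconnected in the ring becomes bonded. S4-C2 rises to a double bond, which gives the thiocarbonyl end. C6-C9 rises to a double bond, which gives a vinyl group. C7-C5 rises to a double bond, the middle one of the chain, and the trimethylsilylmethyl group stands at its C7 end. C9-C7 drops to a single bond, and C5-C2 drops to a single bond.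

The class is one in which one molecule becomes another; a single level serves throughout, B3LYP-D3(BJ)/def2-SVP in the gas phase, for geometries and harmonic frequencies too; a reaction energy here is the product side's energy less the reactant side's, taken between the reactant and the product, each at its lowest located minimum. In electronic energy the reaction energy is 12.5 kcal/mol, with zero-point energy 11.7 kcal/mol: this step's correction comes to -0.8 kcal/mol. The correction is a change in zero-point energy, the energy that every vibration keeps even at absolute zero: as many molecules leave as entered, and what changes is how stiff the vibrations are. Leaving the class aside and counting all 14,077 computed steps in which one molecule becomes another, none larger than 26 non-hydrogen atoms, 0.0 kcal/mol is the median correction, and from -0.9 kcal/mol to +1.8 kcal/mol lie four in five; for a step whose class is not counted, that gives: the electronic reaction energy as it stands, margin 1.8 kcal/mol. Within the class, over 290 counted steps, the correction has its median at -1.0 kcal/mol; -1.2 kcal/mol to -0.8 kcal/mol holds four of five; the step told here stands at the upper end of that range. The class's rule gives a further step's reaction energy with zero-point energy as its electronic reaction energy less 1.0 kcal/mol, give or take 0.2 kcal/mol (how far that range reaches from its median); what the margin covers is the correction's spread, not the error of a reaction energy. On this step the coarser rule adds nothing: 12.5 kcal/mol against 11.7 kcal/mol computed, 0.8 kcal/mol apart, inside the coarser rule's margin of 1.8 kcal/mol. The class's rule, worked likewise: 12.5 kcal/mol less 1.0 kcal/mol gives 11.5 kcal/mol, 0.2 kcal/mol from the computed 11.7 kcal/mol, inside the class's margin of 0.2 kcal/mol; the nearer estimate is the class's.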